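The ethyl member: `CCC/[C:5]([CH2:1]CC)=[O+:7]/[O-:9]>>CCC/[C:5](=[CH:1]/CC)[O:7][OH:9]`. The fluoro member: `FC/[C:5](=[O+:7]/[O-:9])[CH2:1]F>>FC/[C:5]([O:7][OH:9])=[CH:1]/F`. The two reactions drawn here belong to one class: read from left to right, each is a 1,4-shift of a hydrogen from the syn alkyl group of a carbonyl oxide to its end oxygen.

The change between the two structures is the group on C1 and on the other methylene on C5: an ethyl group in the ethyl member, a fluorine atom in the fluoro member. Each reactant is a symmetric carbonyl oxide as drawn. C5 carries a double bond to O7, O7 bears the formal positive charge and the end oxygen O9 the formal negative charge. The other methylene on C5 carries the same group as C1. In both members H1-O9 forms and H1-C1 breaks. C1-C5 rises to a double bond, and C5-O7 drops to a single bond. The changed group on C1 therefore stands directly on a reacting atom, one end of the breaking bond. Each product is an alkenyl hydroperoxide: O7 links C5 to O9, O9 carries the former H1, and C1 keeps the ethyl group or the fluorine atom.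

Both members' barriers are counted from the reactant at its lowest located minimum; one set of geometries, from the gas phase, serves both media; gaps of 1.0 kcal/mol or less are left uncalled; electronic energy and the level B3LYP-D3(BJ)/def2-SVP apply to every barrier here. The ethyl member's barrier stands at 18.4 kcal/mol and the fluoro member's at 27.9 kcal/mol in the gas phase; the ethyl member's is the lower by 9.5 kcal/mol. In a conductor-like polarizable continuum model of toluene the calculation gives 20.0 kcal/mol for the ethyl member and 28.3 kcal/mol for the fluoro member: the two lie 8.3 kcal/mol apart, and the ethyl member has the lower barrier. The barriers move by +1.6 kcal/mol for the ethyl member and by +0.4 kcal/mol for the fluoro member between the gas phase and the conductor-like model of toluene; the fluoro member's barrier less the ethyl member's makes a gap of +9.5 kcal/mol before the change and of +8.3 kcal/mol after, a move of 1.2 kcal/mol. Over 82 counted pairs, made of 38 reactions of this class, the sizes of the moves have these medians: 1.1 kcal/mol for a barrier, 0.4 kcal/mol for a gap; for eight of ten gaps the move is 1.0 kcal/mol or less; of the 54 pairs whose gap is called in the gas phase, the order in the conductor-like model of toluene is the same in 48, the reverse in none and too close to call in 6; the count takes in this pair too. As for a further pair of this class, the gap in the gas phase stands for the gap in the conductor-like model of toluene, give or take 1.0 kcal/mol in eight cases of ten; the barriers themselves move at least twice as far: 1.1 kcal/mol in the median against 0.4 kcal/mol; none of these numbers says how accurate the continuum model is. Worked on this pair: a move of 1.2 kcal/mol, beyond the allowance of 1.0 kcal/mol; the ethyl member has the lower barrier in the gas phase and in the conductor-like model of toluene alike: the order holds.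

How often such an estimate holds was counted on some computed cases of the class; for further cases it may hold less often.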